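What exactly is drawn here? The step on the page is `Cl[B:3](Cl)[CH2:9]/[CH:5]=[CH:7]/c1ccccn1>>Cl[B:3](Cl)[C@@H:7](c1ccccn1)[CH:5]=[CH2:9]`. On the left, boron B3 carries two chlorines and sits on the methylene carbon C9. C9 is joined to C5, and C5 is double-bonded to C7, which bears a pyridine ring through the ring carbon next to the nitrogen. On the right, B3 sits on C7 beside that ring, and C9 is a terminal methylene on C5. So B3-C7 forms, B3-C9 breaks, C5-C7 drops to a single bond and C9-C5 rises to a double bond.

The step drawn here, read from left to right, is a 1,3-borotropic shift of an allylboron compound.

What should one look for before any energy is known? The forecaster reasoned that the empty orbital on boron would overlap with the alkene during the loosening of the old carbon-boron bond. It thought that such a shift should be easy. The two chlorines were expected to fill that orbital in part and so raise the barrier. Boron should still stay strongly electron-poor. For the overall energy, the forecaster reasoned that conjugation with the pyridine ring would stabilise the reactant's alkene. The terminal alkene of the product was thought to be less stable without that conjugation. The forecaster expected the new secondary carbon-boron bond to repay only part of the loss. The step should therefore end uphill.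

How high is the climb, and high in what sense? Its terms must be fixed: unless something else is named, an energy here is an electronic energy at ωB97M-V/def2-TZVP on geometries from B3LYP-D3(BJ)/def2-SVP in the gas phase and a barrier is counted from the reactant at its lowest located minimum. The calculation gives a barrier of 21.0 kcal/mol at ωB97M-V/def2-TZVP//B3LYP-D3(BJ)/def2-SVP in the gas phase, in electronic energy, above the reactant at its lowest located minimum. The blind forecast of 13.0 kcal/mol for the barrier in electronic energy above the reactant at its lowest located minimum at ωB97M-V/def2-TZVP//B3LYP-D3(BJ)/def2-SVP in the gas phase turned out 8.0 kcal/mol too low.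

What do the nuclear motions contribute? Zero-point energy is the vibrational energy that a molecule keeps even at absolute zero. That correction yields a barrier of 20.5 kcal/mol at ωB97M-V/def2-TZVP//B3LYP-D3(BJ)/def2-SVP in the gas phase, in electronic energy with zero-point energy, above the reactant at its lowest located minimum. Enthalpy gives a barrier of 19.9 kcal/mol at ωB97M-V/def2-TZVP//B3LYP-D3(BJ)/def2-SVP in the gas phase, in enthalpy, above the reactant at its lowest located minimum. Free energy comes next, with a barrier of 22.6 kcal/mol at ωB97M-V/def2-TZVP//B3LYP-D3(BJ)/def2-SVP in the gas phase, in free energy (harmonic, 1 atm), above the reactant at its lowest located minimum. Do the low modes matter? Their treatment gives a barrier of 21.6 kcal/mol at ωB97M-V/def2-TZVP//B3LYP-D3(BJ)/def2-SVP in the gas phase, in free energy (low modes after Grimme, 1 atm), above the reactant at its lowest located minimum. And the standard state? Changing it gives a barrier of 22.6 kcal/mol at ωB97M-V/def2-TZVP//B3LYP-D3(BJ)/def2-SVP in the gas phase, in free energy (harmonic, 1 M), above the reactant at its lowest located minimum.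

Does the height hang on the method? With the saddle point and the minima on both sides kept as optimised at B3LYP-D3(BJ)/def2-SVP, the barrier in electronic energy above the reactant at its lowest located minimum in the gas phase comes to 24.5 kcal/mol at B3LYP-D3(BJ)/def2-SVP, 26.6 kcal/mol at B3LYP/6-31G(d), 18.3 kcal/mol at M06-2X/6-31G(d), 18.8 kcal/mol at PBE0-D3(BJ)/def2-SVP and 21.0 kcal/mol at ωB97M-V/def2-TZVP.

Does a surrounding medium change the height? Going from the gas phase to a conductor-like polarizable continuum model of acetonitrile at B3LYP-D3(BJ)/def2-SVP, in electronic energy, lowers the barrier, counted from the reactant at its lowest located minimum, by 2.1 kcal/mol. Turning to the other solvent, going from the gas phase to a conductor-like polarizable continuum model of toluene at B3LYP-D3(BJ)/def2-SVP, in electronic energy, lowers the barrier, counted from the reactant at its lowest located minimum, by 1.2 kcal/mol.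

Where does the step lead? The path shows a reaction energy of 4.9 kcal/mol at ωB97M-V/def2-TZVP//B3LYP-D3(BJ)/def2-SVP in the gas phase, in electronic energy, between the minima at the two ends of the path. The blind forecast of 4.0 kcal/mol for the reaction energy in electronic energy between the reactant and the product, each at its lowest located minimum at ωB97M-V/def2-TZVP//B3LYP-D3(BJ)/def2-SVP in the gas phase turned out 0.9 kcal/mol too low, which counts as a hit.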